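`C[C@@:1]12[CH:8]=[CH:7][C@@H:3]([O:11][C:2]1=O)[CH:5]=[C:9]2C(F)(F)F>>C[c:1]1[cH:8][cH:7][cH:3][cH:5][c:9]1C(F)(F)F.O=[C:2]=[O:11]`

`C[C@:1]12[CH:8]=[CH:7][C@H:3]([O:11][C:2]1=O)[CH:5]=[C:9]2c1cccs1>>C[c:1]1[cH:8][cH:7][cH:3][cH:5][c:9]1-c1cccs1.O=[C:2]=[O:11]`

The two reactions shown share their class: either one, taken from left to right as drawn, is a retro-Diels-Alder loss of carbon dioxide from the bicyclic adduct of a 2-pyrone and an alkyne.

The single change between the two structures is the group on C9: a trifluoromethyl group in the trifluoromethyl member, a 2-thienyl group in the 2-thienyl member. On the left-hand side of each reaction stands one bicyclic molecule with bridgeheads C1 and C3. Three bridges join them: the C8-C7 double bond, the C9-C5 double bond, and the lactone bridge of C2 and O11, in which C2 carries a carbonyl oxygen and is bonded to C1, while O11 is bonded to C3. On the right-hand side stand two molecules: a benzene ring with the methyl group on C1 and the changed group on C9, and carbon dioxide, made up of C2, O11 and the carbonyl oxygen. The bond changes are common to both members. C1-C2 breaks, and C3-O11 breaks. The right-hand side holds no bond between atoms that are unbonded on the left-hand side. O11-C2 rises to a double bond. C1-C8, C1-C9, C7-C3 and C3-C5 are single bonds on the left-hand side and ring bonds of the benzene ring on the right-hand side, where C8-C7 and C9-C5 are no longer drawn as isolated double bonds. The changed group stands on C9 on both sides. On the left-hand side, C9 is next to C1, an atom of the breaking bond C1-C2, and is separated from C3 by C5. On the right-hand side, C9 is the ring atom next to C1, and carbon dioxide carries no part of the group.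

Reaction energies are ranked with their signs, the more negative being the lower, and not ranked at 1.0 kcal/mol or less apart; structures are not part of the comparison: reactants and products are those optimised at B3LYP-D3(BJ)/def2-SVP for both levels; both reaction energies are defined alike: the difference between the separate, relaxed molecules of the two sides, with the left-hand side subtracted; the reaction energies compared are electronic ones, for the gas phase.

The trifluoromethyl member has a reaction energy of -48.6 kcal/mol at B3LYP-D3(BJ)/def2-SVP, the 2-thienyl member one of -46.9 kcal/mol; the trifluoromethyl member's reaction energy is the lower of the two, by 1.7 kcal/mol.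

For the reaction energy at B3LYP-D3(BJ)/def2-TZVP the calculation returns -54.5 kcal/mol for the trifluoromethyl member and -52.5 kcal/mol for the 2-thienyl member: the trifluoromethyl member is lower in reaction energy by 2.0 kcal/mol.

Run the 2-thienyl member's reaction forwards and the trifluoromethyl member's backwards, on paper: the energy of that exchange is the 2-thienyl member's reaction energy less the trifluoromethyl member's.

The shifts from B3LYP-D3(BJ)/def2-SVP to B3LYP-D3(BJ)/def2-TZVP are -5.9 kcal/mol (the trifluoromethyl member) and -5.6 kcal/mol (the 2-thienyl member); the difference was +1.7 kcal/mol and becomes +2.0 kcal/mol: a change of 0.3 kcal/mol.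

The count for this class covers 326 pairs built from 245 reactions: this change of level shifts a reaction energy by 5.4 kcal/mol and the difference within a pair by 0.3 kcal/mol, median sizes; in eight pairs out of ten the difference changes by at most 0.5 kcal/mol; for the 247 pairs that can be ranked at B3LYP-D3(BJ)/def2-SVP, the ranking at B3LYP-D3(BJ)/def2-TZVP is the same in 228, reversed in none and too close to call in 19; this pair was itself counted.

If the pair is a new one of this class, the difference at B3LYP-D3(BJ)/def2-SVP serves as the estimate at B3LYP-D3(BJ)/def2-TZVP, to within 0.5 kcal/mol eight times out of ten; the lower member stays the lower in 228 of 247 pairs that can be ranked; for a single reaction energy the median shift is 5.4 kcal/mol, two times the difference's 0.3 kcal/mol or more; what is measured is the change of level, not the error of either level.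

Carried over unchanged, this pair's difference would be off by 0.3 kcal/mol, within the 0.5 kcal/mol allowed; and the trifluoromethyl member keeps the lower reaction energy from B3LYP-D3(BJ)/def2-SVP to B3LYP-D3(BJ)/def2-TZVP.

How often such an estimate holds was counted on some computed cases of the class; for further cases it may hold less often.

The reaction energies are better taken from ωB97M-V/def2-TZVP, which on the same geometries gives -44.8 kcal/mol for the trifluoromethyl member and -43.3 kcal/mol for the 2-thienyl member.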